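`CO[C:7]([O:8][C@H:1](c1cccc(Cl)c1)[CH:4]=[CH2:6])=[CH2:5]`

Which groups sit on the reacting atoms? C7 carries a methoxy group, is doubly bonded to the methylene end C5 and is joined through O8 to C1. C1 bears a chlorinated phenyl ring and a vinyl unit, made up of C4 and its methylene end C6. The reaction as drawn is `CO[C:7]([O:8][C@H:1](c1cccc(Cl)c1)[CH:4]=[CH2:6])=[CH2:5]>>CO[C:7](=[O:8])[CH2:5][CH2:6]/[CH:4]=[CH:1]/c1cccc(Cl)c1`.

What kind of step is this? The step drawn here, read from left to right, is a Claisen-type [3,3]-sigmatropic rearrangement of an allyl vinyl or allyl aryl ether, sulfide or amine. C5-C6 forms and O8-C1 breaks. C7-O8 rises to a double bond, as does C1-C4, while C5-C7 and C4-C6 each drop to a single bond. The reacting atoms form a ring of six atoms, and at the saddle point they lie in a chair.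

What should the structures mean for the climb? The forecaster reasoned that the methoxy group on C7 should speed the step relative to the unsubstituted parent. It reasoned that the aryl group on C1 should do the same by stabilising the partial charge on the loosening carbon-oxygen bond.

And what should the step release? The forecaster judged that the product side should lie well below the reactant. It reasoned that the ester carbonyl and the new carbon-carbon single bond should bring this about. It reasoned that conjugation of the new alkene with the aryl ring should add to this.

How high is the barrier, then? Unless something else is named, an energy here is an electronic energy at ωB97M-V/def2-TZVP on geometries from B3LYP-D3(BJ)/def2-SVP in the gas phase, and a barrier is counted from the reactant at its lowest located minimum. For this chair saddle point the calculation gives a barrier in electronic energy above the reactant at its lowest located minimum at ωB97M-V/def2-TZVP//B3LYP-D3(BJ)/def2-SVP in the gas phase that comes to 22.9 kcal/mol. The blind forecast of 25.0 kcal/mol for the barrier in electronic energy above the reactant at its lowest located minimum at ωB97M-V/def2-TZVP//B3LYP-D3(BJ)/def2-SVP in the gas phase came out 2.1 kcal/mol too high.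

Does that number stay put when only the level changes? Side by side, on the geometries optimised at B3LYP-D3(BJ)/def2-SVP, the saddle point's and those of the minima on both sides, the barrier in electronic energy above the reactant at its lowest located minimum in the gas phase comes to 17.2 kcal/mol at B3LYP-D3(BJ)/def2-SVP, 15.5 kcal/mol at B3LYP-D3(BJ)/6-31G(d), 23.3 kcal/mol at M06-2X/6-311+G(d,p), 21.8 kcal/mol at ωB97X-D/6-311+G(d,p) and 22.9 kcal/mol at ωB97M-V/def2-TZVP. Taking the levels one at a time, going from B3LYP-D3(BJ)/def2-SVP to B3LYP-D3(BJ)/6-31G(d)//B3LYP-D3(BJ)/def2-SVP, in electronic energy in the gas phase, lowers the barrier, counted from the reactant at its lowest located minimum, by 1.7 kcal/mol. Next, going from B3LYP-D3(BJ)/def2-SVP to M06-2X/6-311+G(d,p)//B3LYP-D3(BJ)/def2-SVP, in electronic energy in the gas phase, raises the barrier, counted from the reactant at its lowest located minimum, by 6.1 kcal/mol. Finally, going from B3LYP-D3(BJ)/def2-SVP to ωB97X-D/6-311+G(d,p)//B3LYP-D3(BJ)/def2-SVP, in electronic energy in the gas phase, raises the barrier, counted from the reactant at its lowest located minimum, by 4.6 kcal/mol.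

Where does the step lead? The path has a reaction energy in electronic energy between the minima at the two ends of the path at ωB97M-V/def2-TZVP//B3LYP-D3(BJ)/def2-SVP in the gas phase that comes to -41.0 kcal/mol. The step shows a reaction energy in electronic energy between the minima at the two ends of the path at B3LYP-D3(BJ)/def2-SVP in the gas phase that comes to -42.1 kcal/mol. The two sides show a reaction energy in electronic energy between the separate, relaxed molecules of the two sides at ωB97M-V/def2-TZVP//B3LYP-D3(BJ)/def2-SVP in the gas phase that comes to -38.0 kcal/mol. The blind forecast of -28.0 kcal/mol for the reaction energy in electronic energy between the separate, relaxed molecules of the two sides at ωB97M-V/def2-TZVP//B3LYP-D3(BJ)/def2-SVP in the gas phase came out 10.0 kcal/mol too high.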